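Which bonds have to be made in `CC(C)(C)[CH:7]=[C:9]=O.CC(F)=[C:2]=[O:3]>>C/C(F)=[C:2]1/[C@H:7](C(C)(C)C)[C:9](=O)[O:3]1`? Two of them: C7-C2 and C9-O3. Read the labels and you also see what gives way: C7-C9 drops to a single bond, and C2-O3 drops to a single bond. C7 carries the tert-butyl group and a hydrogen, while C2 is joined to the carbon that bears the methyl group and the fluorine. That carbon stays double-bonded to C2 in the product. The product carries a four-membered ring. As drawn, from left to right, this step is a [2+2] cycloaddition of two ketenes to a 4-alkylidene beta-lactone (the diketene type).

How high is the climb to the saddle point? And is that height one number, or does it depend on what you choose to count? We need a convention first. Energies are given in electronic energy at ωB97M-V/def2-TZVP//B3LYP-D3(BJ)/def2-SVP in the gas phase, unless something else is named, and a barrier is counted from the separated molecules.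

Start from the bare electronic energy: the calculation gives a barrier of 9.5 kcal/mol in electronic energy above the separated molecules at ωB97M-V/def2-TZVP//B3LYP-D3(BJ)/def2-SVP in the gas phase. What does zero-point energy do to that figure? With it included, you have a barrier of 11.1 kcal/mol in electronic energy with zero-point energy above the separated molecules at ωB97M-V/def2-TZVP//B3LYP-D3(BJ)/def2-SVP in the gas phase. Put as a shift, going from electronic energy to electronic energy with zero-point energy at B3LYP-D3(BJ)/def2-SVP in the gas phase raises the barrier, counted from the separated molecules, by 1.5 kcal/mol.

Next, enthalpy. Here you find a barrier of 10.3 kcal/mol in enthalpy above the separated molecules at ωB97M-V/def2-TZVP//B3LYP-D3(BJ)/def2-SVP in the gas phase. As a shift, going from electronic energy to enthalpy at B3LYP-D3(BJ)/def2-SVP in the gas phase moves the barrier, counted from the separated molecules, by 0.8 kcal/mol, which counts as about the same.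

Now free energy, with all modes harmonic. The same saddle point comes out with a barrier of 25.1 kcal/mol in free energy (harmonic, 1 atm) above the separated molecules at ωB97M-V/def2-TZVP//B3LYP-D3(BJ)/def2-SVP in the gas phase. The matching shift: going from electronic energy to free energy (harmonic, 1 atm) at B3LYP-D3(BJ)/def2-SVP in the gas phase raises the barrier, counted from the separated molecules, by 15.5 kcal/mol. What about the low modes? Their treatment brings you to a barrier of 25.0 kcal/mol in free energy (low modes after Grimme, 1 atm) above the separated molecules at ωB97M-V/def2-TZVP//B3LYP-D3(BJ)/def2-SVP in the gas phase, and going from electronic energy to free energy (low modes after Grimme, 1 atm) at B3LYP-D3(BJ)/def2-SVP in the gas phase raises the barrier, counted from the separated molecules, by 15.5 kcal/mol.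

One reference is still open. A standard state names the reference concentration of each dissolved species, the amount per volume at which its free energy is counted. On that reference, the harmonic treatment yields a barrier of 23.2 kcal/mol in free energy (harmonic, 1 M) above the separated molecules at ωB97M-V/def2-TZVP//B3LYP-D3(BJ)/def2-SVP in the gas phase. Put as a shift, going from electronic energy to free energy (harmonic, 1 M) at B3LYP-D3(BJ)/def2-SVP in the gas phase raises the barrier, counted from the separated molecules, by 13.6 kcal/mol. Treat the low modes once more and you arrive at a barrier of 23.1 kcal/mol in free energy (low modes after Grimme, 1 M) above the separated molecules at ωB97M-V/def2-TZVP//B3LYP-D3(BJ)/def2-SVP in the gas phase. The matching shift: going from electronic energy to free energy (low modes after Grimme, 1 M) at B3LYP-D3(BJ)/def2-SVP in the gas phase raises the barrier, counted from the separated molecules, by 13.6 kcal/mol.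

What does the method do if the geometries stay as they are? With the saddle point and the minima on both sides kept as optimised at B3LYP-D3(BJ)/def2-SVP, the barrier in electronic energy above the separated molecules in the gas phase comes to 5.8 kcal/mol at B3LYP-D3(BJ)/def2-SVP, 4.4 kcal/mol at B3LYP-D3(BJ)/6-31G(d), 8.4 kcal/mol at M06-2X/6-311+G(d,p), 7.5 kcal/mol at ωB97X-D/def2-SVP and 9.5 kcal/mol at ωB97M-V/def2-TZVP. Take the shifts one at a time. Begin with the same functional on another basis set: in electronic energy in the gas phase, the change from B3LYP-D3(BJ)/def2-SVP to B3LYP-D3(BJ)/6-31G(d)//B3LYP-D3(BJ)/def2-SVP lowers the barrier, counted from the separated molecules, by 1.4 kcal/mol. Then a change of both functional and basis set: in electronic energy in the gas phase, the change from B3LYP-D3(BJ)/def2-SVP to M06-2X/6-311+G(d,p)//B3LYP-D3(BJ)/def2-SVP raises the barrier, counted from the separated molecules, by 2.6 kcal/mol. Now a change of functional alone, on the same basis set: in electronic energy in the gas phase, the change from B3LYP-D3(BJ)/def2-SVP to ωB97X-D/def2-SVP//B3LYP-D3(BJ)/def2-SVP raises the barrier, counted from the separated molecules, by 1.7 kcal/mol.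

Four solvent shifts remain. Take one solvent with its two continuum models: going from the gas phase to a conductor-like polarizable continuum model of acetonitrile at B3LYP-D3(BJ)/def2-SVP, in electronic energy, lowers the barrier, counted from the separated molecules, by 4.4 kcal/mol. With its second model, going from the gas phase to the SMD (solvation model based on density) continuum model of acetonitrile at B3LYP-D3(BJ)/def2-SVP, in electronic energy, lowers the barrier, counted from the separated molecules, by 4.2 kcal/mol. Then the other solvent, with the same pair of models: going from the gas phase to a conductor-like polarizable continuum model of toluene at B3LYP-D3(BJ)/def2-SVP, in electronic energy, lowers the barrier, counted from the separated molecules, by 2.3 kcal/mol. And with the second of the pair, going from the gas phase to the SMD (solvation model based on density) continuum model of toluene at B3LYP-D3(BJ)/def2-SVP, in electronic energy, lowers the barrier, counted from the separated molecules, by 1.5 kcal/mol.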